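Bonds to make and break, straight from the drawing: `FC(F)(F)c1ccc([C:5]#[N+:4][N-:3][C:1](c2ccccc2)=[O:9])cc1>>FC(F)(F)c1ccc(-[c:5]2[o:9][c:1](-c3ccccc3)[n:3][n:4]2)cc1`.

The step drawn here, read from left to right, is a ring closure of an N-acyl nitrile imine to a 1,3,4-oxadiazole.

One new bond forms, C5-O9, joining the carbon at the far end of the nitrile imine unit to the carbonyl oxygen of the acyl group. No pair of atoms bonded on the left comes apart on the right; what changes in the other bonds is their drawn multiplicity. The left side is one molecule, a chain of reacting atoms running C5, N4, N3, C1, O9. In it C5 is triple-bonded to N4, N4 has a formal plus charge, N3 has a formal minus charge, and C1 is double-bonded to O9. The right side is also one molecule, an isomer of the left one, with no formal charges anywhere. Its new ring is five-membered and holds one oxygen, two nitrogens and two carbons. Written with localised single and double bonds, that ring has these changes: C1-O9 drops to a single bond, N3-C1 rises to a double bond, and C5-N4, drawn triple on the left, is drawn double on the right. C5 has two bonded neighbours on the left and three on the right, the new one being O9. O9 has one bonded neighbour on the left and two on the right. At C5 sits a phenyl ring with a trifluoromethyl group in the para position; at C1 sits a plain phenyl ring.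

Energies, geometries and harmonic frequencies alike come from B3LYP-D3(BJ)/def2-SVP, gas phase; both reaction energies are taken between the reactant and the product, each at its lowest located minimum, the reactant side's energy being taken off the product side's; in this class one molecule becomes another; 298.15 K, every species an ideal gas at 1 atm. This step's reaction energy is -32.9 kcal/mol in electronic energy and -29.1 kcal/mol in free energy: a correction of +3.8 kcal/mol. Of this correction +0.8 kcal/mol is zero-point energy and thermal enthalpy and +3.0 kcal/mol the entropy term. For the 14,077 computed steps of whatever class in which one molecule becomes another, the largest with 26 non-hydrogen atoms, the median of the corrections is 0.0 kcal/mol and four in five fall between -1.7 kcal/mol and +2.8 kcal/mol; without a class to go by, the estimate is the electronic reaction energy itself, give or take 2.8 kcal/mol. Counting this class alone, 134 steps give a median correction of +3.7 kcal/mol, four in five between +3.3 kcal/mol and +4.4 kcal/mol; this step lies inside that range. Knowing the class sharpens the estimate: add 3.7 kcal/mol to the electronic reaction energy of a further step to reach the one in free energy, margin 0.7 kcal/mol, that range's farthest reach from its median; both margins are on the correction between the two kinds of energy, neither on the level's own error. This step by the coarser rule: -32.9 kcal/mol unchanged, against -29.1 kcal/mol from the calculation, a gap of 3.8 kcal/mol, outside that rule's margin of 2.8 kcal/mol. The class's rule yields -32.9 kcal/mol plus 3.7 kcal/mol, that is -29.2 kcal/mol, and leaves 0.1 kcal/mol to the computed -29.1 kcal/mol: inside the class's margin of 0.7 kcal/mol; here the class's rule comes nearer. With the geometries unchanged, a better level, ωB97M-V/def2-TZVP, gives this step an electronic reaction energy of -41.9 kcal/mol.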